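Methanol, `[CH3:8][OH:9]`, has a methyl group on O9. The methyl carbon is C8, which carries H8, and H9 sits on O9. The other partner, `C#C[C:5]#[N:2]`, has a cyano group with an ethynyl group on its carbon: C5 is the cyano carbon and N2 is the nitrogen. The step as drawn is `[OH:9][CH3:8].C#C[C:5]#[N:2]>>C#C/[C:5](=[N:2]/[H])[O:9][CH3:8]`. Comparing the two sides, O9-C5, H8-N2 and C8-H9 form, while O9-H9 and C8-H8 break. So H9 moves from O9 to C8, and H8 moves from C8 to N2. The methyl carbon takes one hydrogen and hands on another. The reacting atoms form a ring of six atoms at the transition state.

From the structures one would expect a saturated carbon to be a poor relay for hydrogen. The forecaster reasoned that the step would need a very steep climb. It pictured O9 attacking C5 while N2 drew H8 off C8. The forecaster concluded that H8-N2 would change earlier than C8-H9. It expected C8 to pull H9 off O9 only in a later stretch of the path. The path should therefore run in two stages through its single transition state. The forecaster expected a central transition state, with O9-C5 and the first hydrogen transfer advanced and the second transfer still to come.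

Now for the calculation. Throughout, the level is B3LYP-D3(BJ)/def2-SVP in the gas phase and the energies are given in electronic energy, unless something else is named; a barrier is counted from the complex of the two partners. For the bonds, the bond orders are of Wiberg's kind, in the IAO basis.

The atoms to watch are O9, C5 and N2: 2% into the stretch of the path in which the bonds change, the electronic energy at B3LYP-D3(BJ)/def2-SVP in the gas phase stands at 20.5 kcal/mol above the complex of the two partners; C8-H9 is 1.95 Å long (bond order 0.00), O9-C5 is 2.09 Å long (0.10), H8-N2 is 1.73 Å long (0.07), O9-H9 is 0.96 Å long (0.85), C8-H8 is 1.09 Å long (0.87).

Where does the transition state lie? The transition state lies at 53% of the stretch of the path in which the bonds change. The blind forecast that the transition state would be central holds: judged by how far the bond changes have come at the transition state, 53% on average (under 40% early, over 60% late), the transition state is central; the per cent of the stretch says where it lies on the way, which is another measure.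

How high does the transition state stand? The calculation gives a 95.4 kcal/mol barrier in electronic energy above the complex of the two partners at ωB97M-V/def2-TZVP//B3LYP-D3(BJ)/def2-SVP in the gas phase. Beside it stands an 89.0 kcal/mol barrier in electronic energy above the complex of the two partners at B3LYP-D3(BJ)/def2-SVP in the gas phase. The blind forecast of 72.0 kcal/mol for the barrier in electronic energy above the complex of the two partners at B3LYP-D3(BJ)/def2-SVP in the gas phase was 17.0 kcal/mol too low.

Do the bonds change together or one after the other? The blind forecast that the path would run in two stages does not hold: along the path the bonds change in one stage. Follow H8 from C8 to N2: C8-H8 reaches half of its change at 45% of the stretch of the path in which the bonds change, and H8-N2 reaches half of its change at 46% of that stretch. Follow H9 from O9 to C8: O9-H9 reaches half of its change at 52% of that stretch, and C8-H9 reaches half of its change at 56% of that stretch. Between the two new bonds to hydrogen, at the transition state, C8-H9 is less advanced than H8-N2. On the sequence of these two, the blind forecast that H8-N2 would change before C8-H9 along the path has the numbers leaning in its favour: they put H8-N2 ahead, though not by enough on every measure for a firm call.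

Now look at C8-H9 and C8-H8: 99% into the stretch of the path in which the bonds change, the electronic energy at B3LYP-D3(BJ)/def2-SVP in the gas phase stands at 12.6 kcal/mol above the complex of the two partners; C8-H9 is 1.10 Å long (bond order 0.94), O9-C5 is 1.61 Å long (0.86), H8-N2 is 1.02 Å long (0.87), O9-H9 is 1.91 Å long (0.00), C8-H8 is 1.95 Å long (0.02).

At 99% of that stretch the path is not yet at its end: the energy there lies 24.5 kcal/mol above the minimum at the product end of the path. The step has a reaction energy in electronic energy between the minima at the two ends of the path at B3LYP-D3(BJ)/def2-SVP in the gas phase that comes to -11.9 kcal/mol.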